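Two bonds have to break in `C[N:8]1[C:7](=O)[CH2:4][C@H:5]1c1cccc(Cl)c1>>C[N:8]=[C:7]=O.Clc1cccc([CH:5]=[CH2:4])c1`, C4-C7 and C5-N8, and no bond forms between atoms that are apart in the reactant. As drawn, from left to right, this step is a [2+2] cycloreversion of a beta-lactam to an alkene and an isocyanate. The reactant, `C[N:8]1[C:7](=O)[CH2:4][C@H:5]1c1cccc(Cl)c1`, holds a four-membered ring with one nitrogen and three carbons. In that ring N8 is bonded to C7 and C5, and C4 links C7 to C5. C7 is the carbonyl carbon of the lactam, N8 carries a methyl group, C4 is a methylene group, and C5 carries one hydrogen and a meta-chlorophenyl group. C5 is the one stereocentre of the reactant, with its configuration drawn. The product `C[N:8]=[C:7]=O` is methyl isocyanate, a chain of methyl group, N8, C7 and oxygen, in which N8-C7 rises to a double bond. The product `[CH2:4]=[CH:5]c1cccc(Cl)c1` is an alkene with an aryl group, in which C4-C5 rises to a double bond. C5 is no stereocentre in this alkene. Neither product has a four-membered ring. Each reaction energy is taken between the separate, relaxed molecules of the two sides; only the level of the energy changes: the geometries are those of B3LYP-D3(BJ)/def2-SVP; all energies are electronic energies in the gas phase. At B3LYP-D3(BJ)/def2-SVP this step's reaction energy is 17.7 kcal/mol; at B3LYP-D3(BJ)/def2-TZVP it is 11.3 kcal/mol, a shift of -6.4 kcal/mol. In this class, with 46 steps counted, the same change of level shifts the reaction energy by -6.6 kcal/mol in the median, by -7.4 kcal/mol to -6.4 kcal/mol in eight of ten; this step is among those counted and lies at the upper end of that span. As to a further step of the class, the estimate of the reaction energy at B3LYP-D3(BJ)/def2-TZVP is the value at B3LYP-D3(BJ)/def2-SVP less 6.6 kcal/mol, allowing 0.8 kcal/mol, as far as that span reaches from the median; it is the shift's spread that the margin measures: how near either level comes to the true value is another matter. On this step: 17.7 kcal/mol less 6.6 kcal/mol gives 11.1 kcal/mol, where B3LYP-D3(BJ)/def2-TZVP gives 11.3 kcal/mol; the difference, 0.2 kcal/mol, is inside the margin.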